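In `C[C:8]([O:7][C@@H:5](C1OCCO1)[CH:1]=[CH2:6])=[CH2:9]` the oxygen O7 links two unsaturated arms. On one side stands C8, which bears a methyl group and the terminal methylene C9. On the other stands C5, which carries a five-membered dioxolane ring and the vinyl group made of C1 and C6. The product `C[C:8](=[O:7])[CH2:9][CH2:6]/[CH:1]=[CH:5]\C1OCCO1` is a methyl ketone with a cis double bond next to the dioxolane ring. To get there, C9-C6 forms and O7-C5 breaks. C8-O7 rises to a double bond and C5-C1 rises to a double bond. C9-C8 drops to a single bond and C1-C6 drops to a single bond. At the transition state the reacting atoms form a ring of six atoms in a chair shape.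

The forecaster reasoned that trading a carbon-oxygen single bond and a carbon-carbon pi bond for a carbonyl group and a carbon-carbon sigma bond should release much energy. It reasoned that the methyl group on C8 would stabilise the ketone somewhat and would ease the climb. The forecaster thought that the cis alkene should place the dioxolane group pseudoaxially in the chair, and that this would add to the climb. The cis alkene was also expected to leave the product somewhat less stable than its trans isomer.

A convention comes before any energy: barriers are counted from the reactant at its lowest located minimum; unless something else is named they are given in electronic energy, in the gas phase, at ωB97M-V/def2-TZVP//B3LYP-D3(BJ)/def2-SVP. For this saddle point the calculation finds a barrier of 33.8 kcal/mol in electronic energy above the reactant at its lowest located minimum at ωB97M-V/def2-TZVP//B3LYP-D3(BJ)/def2-SVP in the gas phase. On the height of the climb, the blind forecast of 29.0 kcal/mol for the barrier in electronic energy above the reactant at its lowest located minimum at ωB97M-V/def2-TZVP//B3LYP-D3(BJ)/def2-SVP in the gas phase was 4.8 kcal/mol too low. The two sides of the step are separated by a -18.7 kcal/mol reaction energy in electronic energy between the separate, relaxed molecules of the two sides at ωB97M-V/def2-TZVP//B3LYP-D3(BJ)/def2-SVP in the gas phase. The blind forecast of -19.0 kcal/mol for the reaction energy in electronic energy between the separate, relaxed molecules of the two sides at ωB97M-V/def2-TZVP//B3LYP-D3(BJ)/def2-SVP in the gas phase was 0.3 kcal/mol too low, which counts as a hit.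

The starting point of the count is one choice. Counted along the path itself, the same saddle point has a barrier of 24.1 kcal/mol in electronic energy above the minimum at the reactant end of the path at ωB97M-V/def2-TZVP//B3LYP-D3(BJ)/def2-SVP in the gas phase. The level of theory is another choice: on the geometries optimised at B3LYP-D3(BJ)/def2-SVP, the saddle point's and those of the minima on both sides, the barrier in electronic energy above the reactant at its lowest located minimum in the gas phase comes to 27.0 kcal/mol at B3LYP-D3(BJ)/def2-SVP, 33.6 kcal/mol at M06-2X/6-311+G(d,p), 33.0 kcal/mol at M06-2X/6-31G(d), 29.4 kcal/mol at PBE0-D3(BJ)/def2-TZVP and 33.8 kcal/mol at ωB97M-V/def2-TZVP. Each shift can be stated against the level of the geometry: set against B3LYP-D3(BJ)/def2-SVP, PBE0-D3(BJ)/def2-TZVP//B3LYP-D3(BJ)/def2-SVP raises the barrier, counted from the reactant at its lowest located minimum, by 2.5 kcal/mol, both in electronic energy in the gas phase. With the small basis, set against B3LYP-D3(BJ)/def2-SVP, M06-2X/6-31G(d)//B3LYP-D3(BJ)/def2-SVP raises the barrier, counted from the reactant at its lowest located minimum, by 6.0 kcal/mol, both in electronic energy in the gas phase. Finally, set against B3LYP-D3(BJ)/def2-SVP, M06-2X/6-311+G(d,p)//B3LYP-D3(BJ)/def2-SVP raises the barrier, counted from the reactant at its lowest located minimum, by 6.6 kcal/mol, both in electronic energy in the gas phase.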